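A: Start from the drawing, `N[C:7](=[O:5])[C:9](=O)[NH2:8]`. Two amide groups are joined carbon to carbon through C7 and C9. C9 bears a carbonyl oxygen and the nitrogen N8, which holds H8. C7 bears its own amino group and the carbonyl oxygen O5.

B: And the product?

A: `N[C+:7]([OH:5])[C:9](=O)[NH-:8]`. The former H8 now sits on O5. N8 is drawn with a negative formal charge and C7 with a positive one. In short, N8-H8 breaks and O5-H8 forms.

B: What would somebody say who had only these drawings?

A: The forecaster reasoned that the proton leaves a nitrogen whose anion would be only partly stabilised by the carbonyl on C9. It reasoned that a charge-separated product without any solvent should lie well above the reactant. The forecaster argued that the angle at the moving hydrogen would be bent away from linear, which should add to the cost. From these two points it guessed its barrier.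

B: And the position of the saddle point?

A: With such a product the forecaster expected a late transition state. It pictured the N-H bond largely broken there while the O-H bond would still be forming, so that the breaking should run ahead of the forming. The forecaster thought that one hydrogen passing between two heavy atoms would give a smooth path in a single stage.

B: Then let us walk the path. I need the conventions.

A: For the energies, barriers are counted from the minimum at the reactant end of the path; unless something else is named they are given in electronic energy, in the gas phase, at B3LYP-D3(BJ)/def2-SVP. For the bonds, by bond order is meant the Wiberg bond order in the IAO basis.

B: Take a point in the middle of the transfer and look at H8 between its two neighbours.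

A: In the calculation, at 48% of the stretch of the path in which the bonds change the electronic energy at B3LYP-D3(BJ)/def2-SVP in the gas phase is 57.3 kcal/mol above the minimum at the reactant end of the path, with O5-H8 at 1.17 Å (bond order 0.48), N8-H8 at 1.54 Å (0.36).

B: Where does each of the two bonds cross its midpoint?

A: O5-H8 reaches half of its change at 43% of the stretch of the path in which the bonds change, and N8-H8 reaches half of its change at 43% of that stretch.

B: That bears on the sequence.

A: The blind forecast that N8-H8 would change before O5-H8 along the path does not hold: along the path N8-H8 and O5-H8 change together.

B: Where is the top?

A: Along this coordinate, the transition state comes at 60% of the stretch of the path in which the bonds change. On its position, the blind forecast that the transition state would be late holds: judged by how far the bond changes have come, the transition state is late.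

B: Now look beyond the top, again at H8 and its distances to O5 and N8.

A: There, at 76% of the stretch of the path in which the bonds change the electronic energy at B3LYP-D3(BJ)/def2-SVP in the gas phase is 58.1 kcal/mol above the minimum at the reactant end of the path, with O5-H8 at 1.02 Å (bond order 0.69), N8-H8 at 1.91 Å (0.12).

B: Any pause on the way?

A: As to the shape of the path: the blind forecast that the path would run in one stage holds: along the path the bonds change in one stage.

B: How high is the climb?

A: The optimised saddle point stands for a 58.9 kcal/mol barrier in electronic energy above the minimum at the reactant end of the path at B3LYP-D3(BJ)/def2-SVP in the gas phase. Single points on the same geometries yield a 57.6 kcal/mol barrier in electronic energy above the minimum at the reactant end of the path at ωB97M-V/def2-TZVP//B3LYP-D3(BJ)/def2-SVP in the gas phase.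

B: And the number from the drawings?

A: Concerning the height, the blind forecast of 45.0 kcal/mol for the barrier in electronic energy above the minimum at the reactant end of the path at B3LYP-D3(BJ)/def2-SVP in the gas phase came out 13.9 kcal/mol too low.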